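`C=CC[N+:6](=[CH2:9])[O-:8].C1CC([CH:7]=[CH2:1])C1`

The nitrone `C=CC[N+:6](=[CH2:9])[O-:8]` carries an allyl group on N6, and its reacting ends are C9 and O8. The two alkenes each end in a methylene, C1, and differ at C7: `C1CC([CH:7]=[CH2:1])C1` has a cyclobutyl ring there, `CN(C)C(=O)[CH:7]=[CH2:1]` a dimethylcarbamoyl group. For the cyclobutyl member the whole reaction is drawn as `C=CC[N+:6](=[CH2:9])[O-:8].C1CC([CH:7]=[CH2:1])C1>>C=CC[N:6]1[CH2:9][C@H:7](C2CCC2)[CH2:1][O:8]1`. C9-C7 and O8-C1 are the new bonds, and with N6 they close a ring of five atoms. The varied group stands on an atom that gains a bond.

What should that group do? The forecaster reasoned that the decisive matter was how well the alkene could accept electron density from the nitrone. The cyclobutyl alkene was thought to behave like a simple monosubstituted olefin with no low-lying empty orbital. The dimethylamide group was expected to pull electron density from the alkene and to give it a lower empty orbital. The forecaster judged that the amide nitrogen would blunt that pull without cancelling it. The forecaster concluded that the dimethylcarbamoyl member would have the lower barrier and guessed a figure for the gap.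

What follows is electronic energy at ωB97M-V/def2-TZVP on geometries from B3LYP-D3(BJ)/def2-SVP in the gas phase, with each barrier counted from the separated molecules, wherever nothing else is named. On the direction of the effect, the blind forecast that the dimethylcarbamoyl member would have the lower barrier holds: the barrier in electronic energy above the separated molecules at ωB97M-V/def2-TZVP//B3LYP-D3(BJ)/def2-SVP in the gas phase for the cyclobutyl member, 12.7 kcal/mol, is higher than that for the dimethylcarbamoyl member, 4.1 kcal/mol. The blind forecast of 3.0 kcal/mol for the gap by which the dimethylcarbamoyl member would lie below the other, both barriers taken in electronic energy above the separated molecules at ωB97M-V/def2-TZVP//B3LYP-D3(BJ)/def2-SVP in the gas phase, came out 5.6 kcal/mol too small. Set side by side, the barrier in electronic energy above the separated molecules at ωB97M-V/def2-TZVP//B3LYP-D3(BJ)/def2-SVP in the gas phase of the cyclobutyl member lies 8.6 kcal/mol above that of the dimethylcarbamoyl member.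

What happens at each transition state? The question starts at C9-C7, the new bond on the atom that bears the group. C9-C7 at the transition state of the cyclobutyl member, 2.16 Å, is shorter than that bond at the transition state of the dimethylcarbamoyl member, 2.23 Å. O8-C1 is the new bond at the methylene end of the alkene. O8-C1 at the transition state of the dimethylcarbamoyl member, 1.96 Å, is shorter than that bond at the transition state of the cyclobutyl member, 2.12 Å.

How is charge spread over the reacting atoms? The charges are IAO charges and the bond orders are of Wiberg's kind, in the IAO basis, at B3LYP-D3(BJ)/def2-SVP. Beginning at the substituted carbon, the charge on C7 at the transition state of the cyclobutyl member, -0.17 e, is more positive than that at the transition state of the dimethylcarbamoyl member, -0.26 e. Across the alkene, the charge on C1 at the transition state of the dimethylcarbamoyl member, -0.17 e, is more positive than that at the transition state of the cyclobutyl member, -0.23 e. On the nitrone side, the charge on O8 at the transition state of the dimethylcarbamoyl member, -0.40 e, is more positive than that at the transition state of the cyclobutyl member, -0.43 e, and the charge on C9 at the transition state of the dimethylcarbamoyl member, -0.18 e, and that at the transition state of the cyclobutyl member, -0.19 e, are about the same.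

Where on the path does each transition state stand? The transition state of the cyclobutyl member is early, and the transition state of the dimethylcarbamoyl member is central. The step ends in the ring of `C=CCN1C[C@H](C2CCC2)CO1` or of its dimethylcarbamoyl counterpart `C=CCN1C[C@H](C(=O)N(C)C)CO1`. For that closing of the ring, the reaction energy in electronic energy between the separate, relaxed molecules of the two sides at ωB97M-V/def2-TZVP//B3LYP-D3(BJ)/def2-SVP in the gas phase for the dimethylcarbamoyl member, -36.7 kcal/mol, is lower than that for the cyclobutyl member, -34.4 kcal/mol. A second pair of barriers comes with the geometries: the barrier in electronic energy above the separated molecules at B3LYP-D3(BJ)/def2-SVP in the gas phase for the cyclobutyl member, 7.2 kcal/mol, is higher than that for the dimethylcarbamoyl member, -1.4 kcal/mol.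

Does the C9-C7 distance at the transition state go along with the barrier in this pair?

In this pair the lower barrier in electronic energy above the separated molecules at ωB97M-V/def2-TZVP//B3LYP-D3(BJ)/def2-SVP in the gas phase goes with the longer C9-C7 distance at the transition state.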